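Let us begin with the forecaster's view. It had the structures in front of it, the list of bonds that change, the level and the medium. It had no number from the calculation: no energy, no length, no bond order. You start from the same view. The reaction as drawn is `Clc1ccc([C:6]#[N+:8][S-:9])cc1.CS[CH:1]=[CH2:4]>>CS[C@@H:1]1[S:9][N:8]=[C:6](c2ccc(Cl)cc2)[CH2:4]1`. The step drawn here, read from left to right, is a 1,3-dipolar cycloaddition of a nitrile sulfide to an alkene. Partner A is `[S-:9][N+:8]#[C:6]c1ccc(Cl)cc1`, which bears C6, N8 and S9, and partner B is `[CH2:4]=[CH:1]SC`, which bears C1 and C4.

Read the structures first. As drawn, C6 bears the chlorophenyl ring and is triple-bonded to N8, which carries the formal positive charge. S9 stands at the end of that chain and carries the formal negative charge. C1 bears the methylthio group and is double-bonded to C4, the methylene end. The product as drawn has a five-membered ring. Two bonds form, C6-C4 and S9-C1. In the product as drawn, C6-N8 is a double bond and C4-C1 a single bond.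

What can you reason from that view alone? The forecaster reasoned that the methylthio group on C1 would push electron density onto C4. It pictured C6 as the electrophilic site of the dipole. It thought S9 would swing in on C1 behind the carbon-carbon bond.

How high should the barrier be? The forecaster judged partner A an unstable and highly reactive dipole. Its frontier orbitals should lie close to those of partner B, and the barrier should therefore be low.

How long should the two new bonds be at the saddle point? C6-C4 should sit at a typical partially formed distance. The forecaster expected S9-C1 to be the longer contact because sulfur bonds should be long by nature and this one should trail.

And the look of the transition state? A low barrier and a strongly exothermic ring closure should place it on the early side, closer to the reactants than to the product.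

Now open the calculation, where the level is PBE0-D3(BJ)/def2-TZVP//B3LYP-D3(BJ)/def2-SVP in the gas phase and the energies are given in electronic energy, unless something else is named; a barrier is counted from the separated molecules. How does the path run? The path runs in one stage.

How high is the saddle point? On the geometries optimised at B3LYP-D3(BJ)/def2-SVP, the saddle point's and those of the minima on both sides, the barrier in electronic energy above the separated molecules in the gas phase comes to 6.8 kcal/mol at M06-2X/6-311+G(d,p), 5.9 kcal/mol at M06-2X/6-31G(d), 7.7 kcal/mol at ωB97X-D/6-311+G(d,p) and 3.1 kcal/mol at PBE0-D3(BJ)/def2-TZVP. The blind forecast of 9.0 kcal/mol for the barrier in electronic energy above the separated molecules at PBE0-D3(BJ)/def2-TZVP//B3LYP-D3(BJ)/def2-SVP in the gas phase came out 5.9 kcal/mol too high.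

Next come the two new bonds at that saddle point. The optimised structure has C6-C4 at 2.21 Å at the transition state. The forecast of 2.20 Å for C6-C4 came out 0.01 Å too short, which counts as a hit. The sulfur end shows S9-C1 at 2.99 Å. The forecast of 2.75 Å for S9-C1 came out 0.24 Å too short.

What do those contacts become? The finished ring has C6-C4 at 1.52 Å at the product end of the path and S9-C1 at 1.86 Å. For the whole step the calculation has a reaction energy in electronic energy between the separate, relaxed molecules of the two sides at PBE0-D3(BJ)/def2-TZVP//B3LYP-D3(BJ)/def2-SVP in the gas phase that comes to -53.8 kcal/mol.

Now turn from distances to bonding, and note the convention: by bond order is meant the Wiberg bond order in the IAO basis, by charge the IAO charge, at B3LYP-D3(BJ)/def2-SVP. Back at the saddle point, you find a bond order of 0.30 for C6-C4 at the transition state and a bond order of 0.18 for S9-C1. The two bonds that were there from the start stand at a bond order of 2.12 for C6-N8 and a bond order of 1.61 for C4-C1.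

How far have the new bonds come? C6-C4 stands at 30% of its change in bond order, and S9-C1 stands at 19% of its change in bond order. On average the two forming bonds stand at 25% of their change in bond order, and the calculation gives a synchronicity of 0.76 at the transition state.

On the position of the transition state along the path, the blind forecast that the transition state would be early holds: the transition state is early.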